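Start with the drawing, and with what sits on each atom that will react: `COC(=O)C[N+:7](=[CH2:5])[O-:1].N#C/[CH:6]=[CH:2]/C#N>>COC(=O)C[N:7]1[CH2:5][C@@H:6](C#N)[C@H:2](C#N)[O:1]1`

On the left stands the nitrone. N7 carries a formal positive charge and is double-bonded to C5, a methylene end with two hydrogens and no other group. O1 is bonded to N7 and carries a formal negative charge. The third group on N7 is a methylene linked to a methyl ester, so the ester group sits one carbon away from the reacting nitrogen. On the right stands the alkene. C6 and C2 are joined by a double bond, and each carries one hydrogen and one cyano group, which makes the two carbons alike as drawn.

The right-hand side of the drawing says what has to change. C5 is now bonded to C6, and O1 is bonded to C2. Two bonds form, C5-C6 and O1-C2. The double bond C5-N7 drops to a single bond, and so does C6-C2. The product holds a ring of five atoms, with N7 and O1 bonded to each other, and it is drawn with no formal charges. The cyano groups stay on their carbons, the ester arm stays on N7, and C6 and C2 are drawn with a defined configuration.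

The step drawn here, read from left to right, is a 1,3-dipolar cycloaddition of a nitrone to an alkene.

To follow this along the path, the numbers need a common setting. The setting, unless another is named: electronic energy, B3LYP-D3(BJ)/def2-SVP, the gas phase, with a barrier measured from the complex of the two partners. The bond orders are of Wiberg's kind, in the IAO basis and the charges are IAO charges. The path has a single stage.

The two bonds to look at are C5-C6 and O1-C2, each of them joining an atom of the nitrone to an atom of the alkene. 4% of the way along the stretch of the path in which the bonds change, the electronic energy at B3LYP-D3(BJ)/def2-SVP in the gas phase lies 2.5 kcal/mol above the complex of the two partners; C5-C6 measures 2.70 Å (bond order 0.07), O1-C2 measures 2.42 Å (0.10).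

Where does the transition state lie? The transition state lies at 52% of the stretch of the path in which the bonds change.

How high does it stand? The calculation gives an 11.1 kcal/mol barrier above the complex of the two partners, in electronic energy at B3LYP-D3(BJ)/def2-SVP in the gas phase, next to a 13.2 kcal/mol barrier above the complex of the two partners, in electronic energy at ωB97M-V/def2-TZVP//B3LYP-D3(BJ)/def2-SVP in the gas phase.

Is this transition state early, central or late? Early or late is judged here by the bond orders: on average the two forming bonds have come 43% of their way at the transition state (early under 40%, late over 60%), which makes it central; the place on the way, in per cent of the stretch, is a second measure.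

And where do C5-C6 and O1-C2 stand once the transition state is passed? 97% of the way along the stretch of the path in which the bonds change, the electronic energy at B3LYP-D3(BJ)/def2-SVP in the gas phase lies 9.7 kcal/mol below the complex of the two partners; C5-C6 measures 1.61 Å (bond order 0.90), O1-C2 measures 1.58 Å (0.85). The path goes on beyond the point at 97% of that stretch: the energy there is still 5.6 kcal/mol above the minimum at the product end of the path. The step comes out at a -15.3 kcal/mol reaction energy between the minima at the two ends of the path, in electronic energy at B3LYP-D3(BJ)/def2-SVP in the gas phase.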